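`CC(=O)[N-:8]/[N+:6](C)=[N:3]/C(F)F.CO[C:5]#[CH:9]>>CO[C:5]1=[CH:9][N:8](C(C)=O)[N:6](C)[N:3]1C(F)F`

`CC(=O)[N-:8]/[N+:6](C)=[N:3]/C(F)F.Cl[C:5]#[CH:9]>>CC(=O)[N:8]1[N:6](C)[N:3](C(F)F)[C:5](Cl)=[CH:9]1`

One class holds both reactions shown: taken from left to right as drawn, either one is a 1,3-dipolar cycloaddition of an azimine to an alkyne.

The one change between the two structures is the group on C5: a methoxy group in the methoxy member, a chlorine atom in the chloro member. On the left-hand side of each reaction stand two separate molecules. One is the same azimine in both: an open chain of three nitrogens, N8, N6 and N3, with an acetyl group on N8, a methyl group on N6 and a difluoromethyl group on N3. N8 carries a formal negative charge, N6 a formal positive charge, and N3 and N6 are joined by a double bond. The other is a terminal alkyne, with C5 triple-bonded to C9 and a hydrogen on C9. On the right-hand side stands one molecule, a five-membered ring of C5, C9, N8, N6 and N3, with both formal charges gone. Two bonds are new: N3-C5 and N8-C9. Neither reaction breaks a bond outright. N3-N6 drops to a single bond, and C5-C9 is a double bond on the right. The changed group sits directly on C5, an atom whose bonds change, on both sides: on an alkyne carbon at the left, on the ring carbon bonded to N3 at the right.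

Either member's reaction energy is a difference between the separate, relaxed molecules of the two sides: right-hand side less left-hand side; neither the kind of energy nor the level changes: each number is an electronic reaction energy at B3LYP-D3(BJ)/def2-SVP; the same structures, those optimised in the gas phase, are used in both media; two reaction energies within 1.0 kcal/mol of each other are too close to call; otherwise the more negative one is named as the lower.

The reaction energies in the gas phase are -75.1 kcal/mol (the methoxy member) and -71.0 kcal/mol (the chloro member); the difference comes to 4.1 kcal/mol, and the lower value belongs to the methoxy member.

The methoxy member has a reaction energy of -71.9 kcal/mol in a conductor-like polarizable continuum model of acetonitrile, the chloro member one of -68.0 kcal/mol: a difference of 3.9 kcal/mol, and the methoxy member lies lower.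

The difference, the chloro member's reaction energy less the methoxy member's, is what a formal exchange would cost or give: the chloro member's reaction forwards together with the methoxy member's backwards.

The methoxy member's reaction energy shifts by +3.2 kcal/mol between the gas phase and the conductor-like model of acetonitrile; the chloro member's shifts by +3.0 kcal/mol; the difference was +4.1 kcal/mol and becomes +3.9 kcal/mol: a change of 0.2 kcal/mol.

The count for this class covers 570 pairs built from 377 reactions: this change of medium shifts a reaction energy by 6.7 kcal/mol and the difference within a pair by 1.4 kcal/mol, median sizes; in eight pairs out of ten the difference changes by at most 3.1 kcal/mol; for the 447 pairs that can be ranked in the gas phase, the ranking in the conductor-like model of acetonitrile is the same in 399, reversed in 4 and too close to call in 44; that count includes this pair.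

Given a further pair from this class, take the difference in the conductor-like model of acetonitrile to be its value in the gas phase: within 3.1 kcal/mol of that value eight times out of ten; of the 447 ranked pairs the ranking survives in 399; one reaction energy alone shifts by 6.7 kcal/mol in the median, at least double the 1.4 kcal/mol of a difference; the counts compare one setting with the other and give no verdict on the continuum model.

The rule, applied to this pair, misses by 0.2 kcal/mol, within the 3.1 kcal/mol allowed; and the methoxy member keeps the lower reaction energy from the gas phase to the conductor-like model of acetonitrile.

How often such an estimate holds was counted on some computed cases of the class; for further cases it may hold less often.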